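Both paths start from the same two molecules, `[CH:7]#[N+:8][CH2-:1]` and `CO/[CH:6]=[CH:2]/[N+](=O)[O-]`. In `[CH:7]#[N+:8][CH2-:1]`, a chain of three atoms runs from the terminal carbon C7 through N8, which carries the formal positive charge, to the methylene end C1, which carries the formal negative charge. In `CO/[CH:6]=[CH:2]/[N+](=O)[O-]`, C2 and C6 are joined by a double bond, with a nitro group on C2 and a methoxy group on C6. The two ends of the chain, C7 and C1, bond to the two carbons of that double bond, and a ring closes. Each product, `CO[C@H:6]1[CH2:1][N:8]=[CH:7][C@@H:2]1[N+](=O)[O-]` and `CO[C@@H:6]1[CH:7]=[N:8][CH2:1][C@H:2]1[N+](=O)[O-]`, holds a ring of five atoms, with one carbon-nitrogen double bond and with the methoxy and nitro groups on neighbouring ring carbons. On each path two new bonds form, C7-N8 drops from a triple to a double bond, and C2-C6 drops to a single bond. In each drawn product N8 and C1 carry no formal charge, and C2 and C6 are stereocentres.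

The paths part at the pairing of the ends. On path 2, written `[CH:7]#[N+:8][CH2-:1].CO/[CH:6]=[CH:2]/[N+](=O)[O-]>>CO[C@H:6]1[CH2:1][N:8]=[CH:7][C@@H:2]1[N+](=O)[O-]`, C7-C2 and C1-C6 form: the carbon bearing the nitro group meets C7, and the carbon bearing the methoxy group meets C1. On path 1, written `[CH:7]#[N+:8][CH2-:1].CO/[CH:6]=[CH:2]/[N+](=O)[O-]>>CO[C@@H:6]1[CH:7]=[N:8][CH2:1][C@H:2]1[N+](=O)[O-]`, C7-C6 and C1-C2 form, the opposite pairing. Read along the ring, the product of path 2 has the methylene carbon C1 next to the methoxy-bearing C6, and the product of path 1 has C1 next to the nitro-bearing C2. The two products have the same atoms and differ in connectivity: they are regioisomers.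

For the atoms and bonds discussed below, charges are IAO charges and bond orders are Wiberg bond orders in the IAO basis, at B3LYP-D3(BJ)/def2-SVP. Several questions are open at this point. How far has each new bond come at each transition state? How high does each transition state stand? What do the two ring products show in energy? And what differs, atom by atom, at the four carbons that make the new bonds?

Bond orders give each new bond a place on its way. For the pairing of C7 with C2, C7-C2 stands at 22% of its change in bond order at the transition state of path 2, and C1-C6 stands at 33% of its change in bond order. For the opposite pairing, C7-C6 stands at 36% of its change in bond order at the transition state of path 1, and C1-C2 stands at 16% of its change in bond order.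

With the bonds placed, the next question is the height of each saddle point. The level is ωB97M-V/def2-TZVP//B3LYP-D3(BJ)/def2-SVP in the gas phase and the energies are given in electronic energy, unless something else is named; a barrier is counted from the separated molecules. Set side by side, going from path 2 to path 1 lowers the barrier in electronic energy above the separated molecules at ωB97M-V/def2-TZVP//B3LYP-D3(BJ)/def2-SVP in the gas phase by 3.3 kcal/mol, from 7.2 kcal/mol to 3.9 kcal/mol. On these numbers, path 1 is favoured over path 2, of the paths computed.

What of the two ring products? The reaction energy in electronic energy between the separate, relaxed molecules of the two sides at ωB97M-V/def2-TZVP//B3LYP-D3(BJ)/def2-SVP in the gas phase on path 2, -70.6 kcal/mol, and that on path 1, -71.5 kcal/mol, are about the same.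

Now the saddle points themselves, one atom at a time, starting from the chain. At its terminal carbon, the charge on C7 at the transition state of path 2, -0.09 e, and that at the transition state of path 1, -0.07 e, are about the same. At its methylene end, the charge on C1 at the transition state of path 1, -0.20 e, is more positive than that at the transition state of path 2, -0.23 e. Next come the two carbons that held the double bond. Here the calculation places -0.19 e on C2 at the transition state of path 2 and 0.07 e on C6. With the opposite pairing, the same atoms carry -0.24 e on C2 at the transition state of path 1 and 0.10 e on C6.

Where along the way from the starting molecules do the two saddle points lie? The transition state is early in both paths. Which of the two new bonds has come further on path 1? C7-C6 is further along than C1-C2 at the transition state of path 1.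

A second pair of barriers completes the comparison: the barrier in electronic energy above the separated molecules at B3LYP-D3(BJ)/def2-SVP in the gas phase on path 2, 4.5 kcal/mol, is higher than that on path 1, 1.5 kcal/mol.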